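Start with the reacting atoms in the drawn step, `FC(F)(F)c1ccc([N+:3]#[C-:10])cc1.C[c:2]1[n:1][n:9][c:7](C)[n:4][n:6]1>>C[C@:2]12/[C:10](=[N:3]\c3ccc(C(F)(F)F)cc3)[C@:7](C)([N:9]=[N:1]1)[N:4]=[N:6]2`. C2 and C7 of the tetrazine each carry a methyl group, and each sits between two ring nitrogens. C10 is the end carbon of the isocyanide, bound to N3 alone, and N3 carries an aryl ring with a trifluoromethyl group para to it.

As drawn, from left to right, this step is a [4+1] cycloaddition of an isocyanide to a 1,2,4,5-tetrazine.

C10 ends up on both ring carbons: C10-C2 and C10-C7 are the two bonds that form, in the same step. N6-N4 rises to a double bond, and N9-N1 rises to a double bond as well. C2 and C7 become bridgeheads with C10 as a one-atom bridge, and C10 ends with a double bond to N3.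

The forecaster pictured the lone pair of the isocyanide carbon going into the empty orbital of an electron-poor ring. The forecaster reasoned that the methyl groups would make the ring carbons less electrophilic and would raise the barrier. The trifluoromethyl group was thought to blunt the isocyanide carbon as a nucleophile and to add to the barrier too. The forecaster argued that the ring would give up little conjugation on the way up, and that this would work the other way.

For the overall energy, the forecaster reasoned that trading the isocyanide triple bond for an imine double bond and two new carbon-carbon bonds would be a favourable exchange. Against that it expected the cost of the lost ring conjugation, the tight bicyclic cage and the two new quaternary carbons. It concluded that the step should run downhill, though with that gain cut back.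

Now for the numbers: energies are given in electronic energy at ωB97M-V/def2-TZVP//B3LYP-D3(BJ)/def2-SVP in the gas phase, unless something else is named, and a barrier is counted from the separated molecules. How high is the climb? The calculation arrives at a barrier in electronic energy above the separated molecules at ωB97M-V/def2-TZVP//B3LYP-D3(BJ)/def2-SVP in the gas phase that comes to 18.9 kcal/mol. On the height of that climb, the blind forecast of 20.0 kcal/mol for the barrier in electronic energy above the separated molecules at ωB97M-V/def2-TZVP//B3LYP-D3(BJ)/def2-SVP in the gas phase came out 1.1 kcal/mol too high, which counts as a hit.

One saddle point can carry several numbers, depending on the method used to price it. With the saddle point and the minima on both sides kept as optimised at B3LYP-D3(BJ)/def2-SVP, the barrier in electronic energy above the separated molecules in the gas phase comes to 14.8 kcal/mol at B3LYP-D3(BJ)/def2-SVP, 19.4 kcal/mol at B3LYP/6-31G(d), 13.8 kcal/mol at B3LYP-D3(BJ)/6-31G(d), 17.9 kcal/mol at ωB97X-D/6-311+G(d,p) and 18.9 kcal/mol at ωB97M-V/def2-TZVP. Two of these can be set directly against the method that supplied the geometries. Set against B3LYP-D3(BJ)/def2-SVP, B3LYP/6-31G(d)//B3LYP-D3(BJ)/def2-SVP raises the barrier, counted from the separated molecules, by 4.6 kcal/mol, both in electronic energy in the gas phase. Likewise, set against B3LYP-D3(BJ)/def2-SVP, ωB97X-D/6-311+G(d,p)//B3LYP-D3(BJ)/def2-SVP raises the barrier, counted from the separated molecules, by 3.1 kcal/mol, both in electronic energy in the gas phase.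

That leaves the question of where the step leads. The path ends with a reaction energy of -4.2 kcal/mol in electronic energy between the minima at the two ends of the path at ωB97M-V/def2-TZVP//B3LYP-D3(BJ)/def2-SVP in the gas phase. The same path carries a reaction energy of 0.0 kcal/mol in electronic energy between the minima at the two ends of the path at B3LYP-D3(BJ)/def2-SVP in the gas phase. The step comes with a reaction energy of -10.0 kcal/mol in electronic energy between the separate, relaxed molecules of the two sides at ωB97M-V/def2-TZVP//B3LYP-D3(BJ)/def2-SVP in the gas phase. The blind forecast of -25.0 kcal/mol for the reaction energy in electronic energy between the separate, relaxed molecules of the two sides at ωB97M-V/def2-TZVP//B3LYP-D3(BJ)/def2-SVP in the gas phase came out 15.0 kcal/mol too low.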